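`CC[C:1]([O:7][CH2:2][CH:8]=[CH2:6])=[CH2:9]`

The ring of six reacting atoms at the saddle point, running through C1, O7, C2, C8, C6 and C9, has the shape of a boat in the step `CC[C:1]([O:7][CH2:2][CH:8]=[CH2:6])=[CH2:9]>>CC[C:1](=[O:7])[CH2:9][CH2:6][CH:8]=[CH2:2]`. The starting structure, `[CH2:6]=[CH:8][CH2:2][O:7][C:1](=[CH2:9])CC`, is an allyl vinyl ether: O7 carries two carbon substituents, and each of them leads to a carbon-carbon double bond. On one side of the oxygen stands C1, which bears the ethyl group and is double-bonded to the methylene end C9. On the other side stands the allyl group, with the methylene carbon C2 joined to O7, then C8, then the methylene end C6, and with the double bond between C8 and C6. The two ends of this open chain, C9 and C6, are the atoms that meet. C9-C6 forms, and this new bond joins two methylene carbons. O7-C2 breaks, so the three allyl carbons now hang on C9 through C6. The double bonds change places along the chain: C1-O7 rises to a double bond, C2-C8 rises to a double bond, C9-C1 drops to a single bond and C8-C6 drops to a single bond. One bond forms, one breaks, and every atom stays in the one molecule, so the step is a rearrangement. The product, `[CH2:2]=[CH:8][CH2:6][CH2:9][C:1](=[O:7])CC`, is a ketone: C1 carries the ethyl group, the carbonyl oxygen O7 and a chain through C9 and C6 that ends in the vinyl group of C8 and C2.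

Each number in a solvent rests on single points at the gas-phase geometries, in electronic energy at B3LYP-D3(BJ)/def2-SVP, and is set against the gas phase; the barrier is counted from the minimum at the reactant end of the path; up to 0.5 kcal/mol counts as about the same. The calculation gives this step a barrier of 29.8 kcal/mol in the gas phase. In acetonitrile the conductor-like model lowers the barrier by 1.4 kcal/mol and SMD lowers it by 1.2 kcal/mol. The ethyl group stays on C1 in both drawn structures. In toluene the conductor-like model lowers the barrier by 0.7 kcal/mol and SMD lowers it by 0.8 kcal/mol. C2 ends as the methylene end of the terminal double bond of the product. Acetonitrile leaves the barrier 0.7 kcal/mol below where toluene leaves it, both in the conductor-like model. Charges are IAO charges. The labelled atoms are, as drawn, C1, O7, C2, C8, C6 and C9, and the bonds that change at them are C9-C6, which forms, O7-C2, which breaks, C1-O7 and C2-C8, each of which rises to a double bond, and C9-C1 and C8-C6, each of which drops to a single bond. At the transition state the labelled atoms bear 0.14 e more charge, signs aside, than at the reactant end of the path. Take 100 steps computed alike whose labelled atoms bear over 0.10 e more charge, signs aside, at the transition state: acetonitrile in the conductor-like model lowers the barrier in 64 of them, leaves it about the same in 20 and raises it in 16; this step is among the 64 with the lower barrier; in SMD acetonitrile lowers this step's barrier.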